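`C[C@H:5]([CH:6]=O)[C@@H:8](N)[CH:2]=O`

As drawn, C5 carries a methyl group and the formyl carbon C6, C8 carries an amino group and the formyl carbon C2, and a central carbon-carbon bond joins C5 to C8. Each of these two central carbons also keeps one hydrogen. The step is `C[C@H:5]([CH:6]=O)[C@@H:8](N)[CH:2]=O>>C[C@@H:5]([CH:2]=O)[C@H:8](N)[CH:6]=O`. Reading the two sides against each other, the formyl groups exchange places across the central bond, while the methyl group stays on C5 and the amino group stays on C8. C8-C2 and C5-C6 break; C8-C6 and C5-C2 form. At the transition state the reacting atoms form a ring of four atoms.

The forecaster pictured both formyl groups bridging the central bond at the same time in one transition state. It expected a single continuous stage with no hidden intermediate. The forecaster reasoned that a step with nothing added or lost would be close to even in energy, so its transition state should sit central. The barrier should come from two strong bonds stretching at once while the migrating carbons were only loosely held. The forecaster thought the carbonyl pi system could ease this somewhat. The forecaster argued that the amino group on C8 would stabilise positive character there. C8-C2 should therefore loosen first, and C5-C6 should follow.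

Turning to the calculation, bond orders are Wiberg bond orders in the IAO basis. What follows is electronic energy at B3LYP-D3(BJ)/def2-SVP in the gas phase wherever nothing else is named, with each barrier counted from the minimum at the reactant end of the path. The atoms to watch are C8 and C5, and with them the two formyl carbons C6 and C2. 2% into the stretch of the path in which the bonds change, the electronic energy at B3LYP-D3(BJ)/def2-SVP in the gas phase stands at 36.4 kcal/mol above the minimum at the reactant end of the path; C8-C6 is 2.16 Å long (bond order 0.11), C5-C2 is 2.02 Å long (0.22), C8-C2 is 1.46 Å long (1.00), C5-C6 is 1.47 Å long (1.02).

Where does the transition state lie? The transition state lies at 53% of the stretch of the path in which the bonds change. The four bonds at C2 and C6 are the ones to read there. 53% into the stretch of the path in which the bonds change, the electronic energy at B3LYP-D3(BJ)/def2-SVP in the gas phase stands at 78.9 kcal/mol above the minimum at the reactant end of the path; C8-C6 is 1.76 Å long (bond order 0.53), C5-C2 is 1.62 Å long (0.73), C8-C2 is 1.69 Å long (0.62), C5-C6 is 1.72 Å long (0.61). The point at 53% of that stretch is not the path's end: its energy stands 79.7 kcal/mol above the minimum at the product end of the path. The calculation gives a -0.8 kcal/mol reaction energy in electronic energy between the minima at the two ends of the path at B3LYP-D3(BJ)/def2-SVP in the gas phase.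

How high is the climb? The transition state has a barrier of 82.9 kcal/mol in electronic energy above the minimum at the reactant end of the path at ωB97M-V/def2-TZVP//B3LYP-D3(BJ)/def2-SVP in the gas phase. The path itself has a barrier of 78.9 kcal/mol in electronic energy above the minimum at the reactant end of the path at B3LYP-D3(BJ)/def2-SVP in the gas phase. The blind forecast of 50.0 kcal/mol for the barrier in electronic energy above the minimum at the reactant end of the path at B3LYP-D3(BJ)/def2-SVP in the gas phase was 28.9 kcal/mol too low.

Do the bonds change together or one after the other? Along the path C5-C2 changes before C5-C6. C5-C2 reaches half of its change at 33% of the stretch of the path in which the bonds change, and C5-C6 reaches half of its change at 62% of that stretch. For the two breaking bonds, the blind forecast that C8-C2 would change before C5-C6 along the path does not hold: along the path C5-C6 and C8-C2 change together. On the place of the saddle point, the blind forecast that the transition state would be central holds: the four forming and breaking bonds have made 51% of their change in bond order at the transition state, on average: by that measure (under 40% early, over 60% late) it is central; where it lies on the way, in per cent of the stretch, is another measure. The blind forecast that the path would run in one stage holds: the path runs in one stage.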